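In `Brc1ccc([C@@H:5]([CH3:2])[O:3][CH:8]=[O:4])cc1>>Brc1ccc([CH:5]=[CH2:2])cc1.[O:3]=[CH:8][OH:4]`, C5 carries the para-bromophenyl ring, the methyl carbon C2 and the formate oxygen O3, while O3 is joined to C8, which bears the carbonyl oxygen O4. The step drawn here, read from left to right, is an ester pyrolysis (syn elimination of an acid from a carboxylic or carbonic ester). As drawn, H2 leaves C2 for O4: the H2-C2 bond breaks, the H2-O4 bond forms and C5-O3 breaks. C2-C5 rises to a double bond, O3-C8 rises to a double bond and C8-O4 drops to a single bond. At the transition state the reacting atoms C2, H2, O4, C8, O3 and C5 form a ring of six atoms.

The forecaster expected the concerted breaking of two strong sigma bonds to dominate the cost of the step. The forecaster reasoned that partial positive charge building at C5 would be stabilised by conjugation with the para-bromophenyl ring. The forecaster thought that the forming double bond should also conjugate with the ring. The formate carbonyl oxygen should be reasonably basic, and it should reach the methyl hydrogens with ease. The forecaster concluded that these effects should bring the barrier below that of an unactivated alkyl acetate. The forecaster judged that the electronic energy of the step should be uphill, with a carbon-oxygen and a carbon-hydrogen bond traded for a carbon-carbon pi bond and an oxygen-hydrogen bond. It reasoned that conjugation of the new vinyl group with the ring should give some stabilisation.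

Energies are given in electronic energy at ωB97M-V/def2-TZVP//B3LYP-D3(BJ)/def2-SVP in the gas phase, unless something else is named, and a barrier is counted from the reactant at its lowest located minimum. The calculation places the step at a 49.5 kcal/mol barrier in electronic energy above the reactant at its lowest located minimum at ωB97M-V/def2-TZVP//B3LYP-D3(BJ)/def2-SVP in the gas phase. The blind forecast of 42.0 kcal/mol for the barrier in electronic energy above the reactant at its lowest located minimum at ωB97M-V/def2-TZVP//B3LYP-D3(BJ)/def2-SVP in the gas phase was 7.5 kcal/mol too low.

The same saddle point can be quoted in other kinds of energy. With zero-point energy the step has a 45.1 kcal/mol barrier in electronic energy with zero-point energy above the reactant at its lowest located minimum at ωB97M-V/def2-TZVP//B3LYP-D3(BJ)/def2-SVP in the gas phase. Enthalpy gives a 45.2 kcal/mol barrier in enthalpy above the reactant at its lowest located minimum at ωB97M-V/def2-TZVP//B3LYP-D3(BJ)/def2-SVP in the gas phase. The harmonic free energy gives a 45.0 kcal/mol barrier in free energy (harmonic, 1 atm) above the reactant at its lowest located minimum at ωB97M-V/def2-TZVP//B3LYP-D3(BJ)/def2-SVP in the gas phase. The low modes after Grimme give a 45.1 kcal/mol barrier in free energy (low modes after Grimme, 1 atm) above the reactant at its lowest located minimum at ωB97M-V/def2-TZVP//B3LYP-D3(BJ)/def2-SVP in the gas phase. The standard state of a free energy for a dissolved species is the reference concentration, taken as unit molarity, at which that species is counted. On that molar footing the harmonic treatment gives a 45.0 kcal/mol barrier in free energy (harmonic, 1 M) above the reactant at its lowest located minimum at ωB97M-V/def2-TZVP//B3LYP-D3(BJ)/def2-SVP in the gas phase, and the low modes after Grimme give a 45.1 kcal/mol barrier in free energy (low modes after Grimme, 1 M) above the reactant at its lowest located minimum at ωB97M-V/def2-TZVP//B3LYP-D3(BJ)/def2-SVP in the gas phase.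

Other levels come next: on the geometries optimised at B3LYP-D3(BJ)/def2-SVP, the saddle point's and those of the minima on both sides, the barrier in electronic energy above the reactant at its lowest located minimum in the gas phase comes to 42.9 kcal/mol at B3LYP-D3(BJ)/def2-SVP, 45.3 kcal/mol at B3LYP/6-31G(d), 52.1 kcal/mol at M06-2X/def2-TZVP, 48.4 kcal/mol at ωB97X-D/def2-TZVP and 49.5 kcal/mol at ωB97M-V/def2-TZVP. Set against the level of the geometries, going from B3LYP-D3(BJ)/def2-SVP to B3LYP/6-31G(d)//B3LYP-D3(BJ)/def2-SVP, in electronic energy in the gas phase, raises the barrier, counted from the reactant at its lowest located minimum, by 2.4 kcal/mol. In the same comparison, going from B3LYP-D3(BJ)/def2-SVP to M06-2X/def2-TZVP//B3LYP-D3(BJ)/def2-SVP, in electronic energy in the gas phase, raises the barrier, counted from the reactant at its lowest located minimum, by 9.2 kcal/mol. Likewise, going from B3LYP-D3(BJ)/def2-SVP to ωB97X-D/def2-TZVP//B3LYP-D3(BJ)/def2-SVP, in electronic energy in the gas phase, raises the barrier, counted from the reactant at its lowest located minimum, by 5.5 kcal/mol.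

Solvent models come last, and here going from the gas phase to a conductor-like polarizable continuum model of acetonitrile at B3LYP-D3(BJ)/def2-SVP, in electronic energy, lowers the barrier, counted from the reactant at its lowest located minimum, by 1.7 kcal/mol, while going from the gas phase to the SMD (solvation model based on density) continuum model of acetonitrile at B3LYP-D3(BJ)/def2-SVP, in electronic energy, lowers the barrier, counted from the reactant at its lowest located minimum, by 1.2 kcal/mol. For the second solvent, going from the gas phase to a conductor-like polarizable continuum model of toluene at B3LYP-D3(BJ)/def2-SVP, in electronic energy, moves the barrier, counted from the reactant at its lowest located minimum, by 0.9 kcal/mol, which counts as about the same, and going from the gas phase to the SMD (solvation model based on density) continuum model of toluene at B3LYP-D3(BJ)/def2-SVP, in electronic energy, moves the barrier, counted from the reactant at its lowest located minimum, by 0.5 kcal/mol, which counts as about the same.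

The path ends with a 9.4 kcal/mol reaction energy in electronic energy between the minima at the two ends of the path at ωB97M-V/def2-TZVP//B3LYP-D3(BJ)/def2-SVP in the gas phase. Its endpoints also have an 8.7 kcal/mol reaction energy in electronic energy between the minima at the two ends of the path at B3LYP-D3(BJ)/def2-SVP in the gas phase. The separate molecules have an 18.1 kcal/mol reaction energy in electronic energy between the separate, relaxed molecules of the two sides at ωB97M-V/def2-TZVP//B3LYP-D3(BJ)/def2-SVP in the gas phase. The blind forecast of 10.0 kcal/mol for the reaction energy in electronic energy between the separate, relaxed molecules of the two sides at ωB97M-V/def2-TZVP//B3LYP-D3(BJ)/def2-SVP in the gas phase was 8.1 kcal/mol too low.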